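On the page the reaction is `CC[C@H]1[C@H](/C=C/c2ccc(-c3ccsc3)cn2)[C@@H]2[C@@H](C)OC(=O)[C@]2([OH:4])C[C@@H]1C.CN(C)c1cc[n+:9]([C:8](C)=O)cc1.CC(=O)[O-:7]>>CC[C@H]1[C@H](/C=C/c2ccc(-c3ccsc3)cn2)[C@@H]2[C@@H](C)OC(=O)[C@]2([O:4][C:8](C)=O)C[C@@H]1C.CC(=O)[OH:7].CN(C)c1cc[n:9]cc1`. The drawing shows an acyl transfer from an acyl pyridinium ion to an alcohol, with a carboxylate taking the proton. The substrate carries its hydroxyl group, O4 and H4, on a ring carbon that bears no hydrogen and stands next to the carbonyl of the ring ester. In the acetyl dimethylaminopyridinium, the acetyl carbon C8 sits on the ring nitrogen N9, which carries the positive charge. The acetate brings O7 and the negative charge. Between the two sides of the drawing, O4-C8 and H4-O7 form, and C8-N9 and O4-H4 break.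

The forecaster was given the structures, the changing bonds, the method and the questions, and no number. The forecaster reasoned that the charged partners should lie as a tight ion pair. The forecaster argued that this stabilised pair would raise the barrier because the charge separation would have to be reorganised. The forecaster thought that O4 would be less nucleophilic beside the ester group. Getting three partners arranged together should add to the barrier as well. For the geometry, the forecaster pictured a single tetrahedral-like transition state with a long bond between O4 and C8. The forecaster expected C8-N9 to be stretched there because the leaving group should depart as the new bond tightens.

A neural network potential named OrbMol v2 provided energies and geometries. The potential aims to copy ωB97M-V/def2-TZVPD. Electronic energies were corrected by a small network trained on related steps at the potential's target DFT level. Barriers are counted from the path's first minimum, in gas-phase electronic energy; at the reactant end the molecules form one complex.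

How high is the step? It has an 11.8 kcal/mol barrier, and the blind guess of 15.0 kcal/mol for the barrier turned out 3.2 kcal/mol too high. Next comes an energy of reaction of -4.9 kcal/mol between the minima at either end, where the products lie together as one complex. The start is one located arrangement of the partners, in one conformer, which need not be the lowest.

Now the bonds, beginning with the proton. Wiberg bond orders were computed with GFN2-xTB. The computed structure has O4-H4 of length 1.01 Å at the path's reactant end and O4-H4 at 1.38 Å at the saddle point. On the receiving oxygen stand H4-O7 at 0.98 Å in the path's last minimum and H4-O7 at 1.08 Å in the transition state. In bond orders, the proton shows O4-H4 with a bond order of 0.22 and H4-O7 with a bond order of 0.60.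

The new bond at the acetyl carbon appears with O4-C8 at 1.37 Å in the path's last minimum. The same bond has O4-C8 with a bond order of 0.31 at the saddle. In distance that is O4-C8 at 1.98 Å in the transition state, and the forecast of 1.80 Å for O4-C8 lay 0.18 Å too short.

The bond to the ring nitrogen is the one left to read. The leaving side carries C8-N9 measuring 1.46 Å in the path's first minimum, and its bond order is given by C8-N9 with a bond order of 0.82 in the transition state. The computed geometry shows C8-N9 measuring 1.53 Å at the saddle, and the guess of 1.70 Å for C8-N9 proved 0.17 Å too long. Electronic energies include no zero-point energy, and a hydrogen moves in this step. The path ends with the pyridine off the carbon, and a shallow adduct in between cannot be ruled out at the reference level.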